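The bonds to be made and broken are named by the atom labels of the reaction as drawn: `COC(=O)[c:4]1oc(=O)[cH:9][cH:5][cH:7]1.CC(=O)[C:6]#[CH:2]>>COC(=O)[C@:4]12OC(=O)[C@H:9]([CH:5]=[CH:7]1)[CH:2]=[C:6]2C(C)=O`. The step drawn here, read from left to right, is a Diels-Alder reaction of a 2-pyrone with an alkyne. Two molecules stand on the left. The pyrone is a six-membered lactone ring of five carbons and one oxygen. Its ring oxygen links the carbonyl carbon to C4, and the chain C9, C5, C7 closes the ring from the carbonyl carbon back to C4, with double bonds drawn at C4-C7 and C9-C5. C4 carries a methyl ester group, and C9, C5 and C7 each carry one hydrogen. The partner is a terminal alkyne of four carbons with its triple bond at C2-C6: C2 carries a hydrogen and C6 an acetyl group. One molecule stands on the right. Two bonds form: C9-C2 joins the ring carbon beside the carbonyl to the hydrogen-bearing alkyne carbon, and C4-C6 joins the ester-bearing ring carbon to the acetyl-bearing alkyne carbon. No pair of bonded atoms comes apart. C2-C6 drops to a double bond. C7-C4 and C9-C5 each drop to a single bond, and C5-C7 rises to a double bond. C4 and C9 become the bridgeheads of a bicyclic lactone, linked by three bridges of two atoms each: the ring oxygen with the carbonyl carbon, C5 with C7, and C2 with C6. Both bridgeheads are drawn with a defined configuration. Both reaction energies are taken between the separate, relaxed molecules of the two sides, the reactant side's energy being taken off the product side's; the level is B3LYP-D3(BJ)/def2-SVP in the gas phase, for geometries and harmonic frequencies too; the class is one in which two molecules become one. For this step the calculation gives a reaction energy of -40.0 kcal/mol in electronic energy and of -35.9 kcal/mol with zero-point energy: its correction is +4.1 kcal/mol. Every vibration keeps some energy even at absolute zero, its zero-point energy; two molecules end as one, so free motion has turned into further vibrations, and the product side holds more zero-point energy. Leaving the class aside and counting all 22,029 computed steps in which two molecules become one, none larger than 28 non-hydrogen atoms, the correction has a median of +4.5 kcal/mol, and four in five lie between +3.4 kcal/mol and +5.6 kcal/mol; without a class to go by, the estimate is the electronic reaction energy plus 4.5 kcal/mol, give or take 1.1 kcal/mol. That count is mostly of cycloadditions, though, and a whole class of any kind can lie outside its margin. The 389 steps counted for this class have their median correction at +4.1 kcal/mol, and four in five of the corrections lie between +3.7 kcal/mol and +4.6 kcal/mol; this step lies inside that range. The reaction energy with zero-point energy of a further step of this class is estimated by its electronic reaction energy plus 4.1 kcal/mol, the margin being 0.5 kcal/mol (how far that range reaches from its median); the two margins come from how far the corrections scatter; the error of the level itself is in neither. For this step the coarser estimate is -35.5 kcal/mol, the computed value -35.9 kcal/mol: 0.4 kcal/mol away, inside the coarser rule's margin of 1.1 kcal/mol. With the class's median, -40.0 kcal/mol plus 4.1 kcal/mol, the estimate for this step, -35.9 kcal/mol, meets the computed value to the tenth; of the two the class's rule lands nearer.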